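The same two molecules enter all four paths: `C[C:2]([CH:8]=[CH2:5])=[CH2:3]`, with its methyl group on C2, and `O=[N+]([O-])[CH:9]=[CH2:4]`, with its nitro group on C9. What differs is which end of one meets which end of the other, and the shape name, exo or endo, that each transition state carries.

In the two para paths the new bonds are C5-C9 and C3-C4, and the ring that closes is `C[C:2]1=[CH:8][CH2:5][C@H:9]([N+](=O)[O-])[CH2:4][CH2:3]1`. In the two meta paths the new bonds are C5-C4 and C3-C9, and the ring is `C[C:2]1=[CH:8][CH2:5][CH2:4][C@@H:9]([N+](=O)[O-])[CH2:3]1`. In every path the reacting atoms form a ring of six atoms at the transition state. C8-C2 rises to a double bond, while C5-C8 and C2-C3 each drop to a single bond, as does the bond between C4 and C9. Each pairing of ends comes in an exo and an endo version, which gives four paths.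

What is open? How far has each new bond come at each saddle point? How high is each barrier? Do the products differ in energy?

Bond progress comes before anything else, and it needs a convention: charges are IAO charges and bond orders are Wiberg bond orders in the IAO basis, at B3LYP-D3(BJ)/def2-SVP. On the exo para path, C5-C9 has covered 24% of the way to its product bond order at the transition state of the exo para path, and C3-C4 has covered 44% of the way to its product bond order. As for the order of the two, at the transition state of the exo para path, C3-C4 is further along than C5-C9.

The endo para path makes the same two bonds. There C5-C9 has covered 22% of the way to its product bond order at the transition state of the endo para path, and C3-C4 has covered 42% of the way to its product bond order. Again at the transition state of the endo para path, C3-C4 is further along than C5-C9.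

In the meta pairing the nitro-bearing C9 meets C3. On the exo meta path, C5-C4 has covered 42% of the way to its product bond order at the transition state of the exo meta path, and C3-C9 has covered 26% of the way to its product bond order. On the endo meta path, C5-C4 has covered 41% of the way to its product bond order at the transition state of the endo meta path, and C3-C9 has covered 23% of the way to its product bond order; here at the transition state of the endo meta path, C3-C9 is less advanced than C5-C4.

Where on the way from reactants to product do these saddle points lie? According to the computed bond orders, the transition state is early in all four paths.

Do the charges on the alkene carbons tell the paths apart? The endo para saddle point carries -0.13 e on C9 at the transition state of the endo para path and -0.25 e on C4. The endo meta saddle point carries -0.12 e on C9 at the transition state of the endo meta path and -0.26 e on C4.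

Now the heights. For all of them, barriers are counted from the separated molecules; unless something else is named they are given in electronic energy, in the gas phase, at ωB97M-V/def2-TZVP//B3LYP-D3(BJ)/def2-SVP. The exo para path has a 15.8 kcal/mol barrier in electronic energy above the separated molecules at ωB97M-V/def2-TZVP//B3LYP-D3(BJ)/def2-SVP in the gas phase on the exo para path. Within the para pair, going from the exo para path to the endo para path lowers the barrier in electronic energy above the separated molecules at ωB97M-V/def2-TZVP//B3LYP-D3(BJ)/def2-SVP in the gas phase by 1.3 kcal/mol, from 15.8 kcal/mol to 14.5 kcal/mol. Within the meta pair, the barrier in electronic energy above the separated molecules at ωB97M-V/def2-TZVP//B3LYP-D3(BJ)/def2-SVP in the gas phase on the exo meta path, 16.5 kcal/mol, is higher than that on the endo meta path, 15.1 kcal/mol. Across the four, the calculation finds a range of 2.0 kcal/mol between the lowest and the highest value of the barrier in electronic energy above the separated molecules at ωB97M-V/def2-TZVP//B3LYP-D3(BJ)/def2-SVP in the gas phase in the series.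

Do the product sides differ in energy? The four values stand, in rising order of the reaction energy in electronic energy between the separate, relaxed molecules of the two sides at ωB97M-V/def2-TZVP//B3LYP-D3(BJ)/def2-SVP in the gas phase: the exo meta path, -51.4 kcal/mol, and the endo meta path, -51.3 kcal/mol, and the endo para path, -51.3 kcal/mol, and the exo para path, -51.3 kcal/mol, about the same.

That leaves the two endo paths side by side. In the calculation, the barrier in electronic energy above the separated molecules at ωB97M-V/def2-TZVP//B3LYP-D3(BJ)/def2-SVP in the gas phase of the endo meta path and that of the endo para path lie 0.6 kcal/mol apart, which counts as about the same. On the verdict, the endo para path and the endo meta path lie too close to name a winner.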